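The forecaster in this case could see the two structures, the bonds that change, the level of theory and the medium, and it saw no number of the calculation. The reaction as drawn is `[NH:2]=[CH2:1].C=[C:6](N(C)N)[NH2:9]>>C=[C:6](N(C)N)[CH2:1][NH:2][NH2:9]`. Partner A is `C=[C:6]([NH2:9])N(C)N`, which bears C6 and N9, and partner B is `[CH2:1]=[NH:2]`, which bears C1 and N2. In partner A, C6 carries a terminal methylene group by a double bond, the amino nitrogen N9, and a nitrogen that bears a methyl group and an amino group. In partner B, C1 and N2 are joined by a double bond. Read from the two sides of the arrow, C1-C6 and N2-N9 form, C6-N9 breaks, and C1-N2 drops to a single bond. The double bond at C6 stays in place. At the transition state the reacting atoms form a ring of four atoms.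

The forecaster judged that an exchange through so tight a ring would be electronically unfavourable. It reasoned that the two nitrogens on C6 would make the alkene enamine-like and that C1-C6 formation should therefore come easily, mistaking C6 for the nucleophilic end, which in this alkene is the terminal methylene carbon. The forecaster argued that trading a carbon-nitrogen bond for a weaker nitrogen-nitrogen bond would still be costly. It concluded that the barrier should lie somewhat below that of a purely pericyclic exchange of four centres. The forecaster pictured the transfer of N9 as roughly midway. It guessed one shared length for C6-N9 and N2-N9 at the transition state. The forecaster concluded that the transition state as a whole would be central.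

Turning to the calculation, the frontier orbitals of the two partners are the place to begin. Partner A has the HOMO of partner A at -5.3 eV at B3LYP-D3(BJ)/def2-SVP and the LUMO of partner A at 1.0 eV at B3LYP-D3(BJ)/def2-SVP. Partner B has the HOMO of partner B at -7.3 eV at B3LYP-D3(BJ)/def2-SVP and the LUMO of partner B at -0.4 eV at B3LYP-D3(BJ)/def2-SVP. Of the two pairings, the gap from the HOMO of partner A to the LUMO of partner B at B3LYP-D3(BJ)/def2-SVP, 4.9 eV, is smaller than the gap from the HOMO of partner B to the LUMO of partner A at B3LYP-D3(BJ)/def2-SVP, 8.2 eV.

The next question is the height of the step. What follows is electronic energy at M06-2X/def2-TZVP on geometries from B3LYP-D3(BJ)/def2-SVP in the gas phase wherever nothing else is named, with each barrier counted from the complex of the two partners. Between the two ends of the path, the path runs in one stage. The energy needed to bring each partner into its shape at the transition state comes up here. The 58.4 kcal/mol of electronic energy to distort partner A, the 32.2 kcal/mol of electronic energy to distort partner B and the electronic interaction energy of -8.9 kcal/mol between them add up to the barrier of 81.7 kcal/mol in electronic energy above the separated molecules at B3LYP-D3(BJ)/def2-SVP in the gas phase. For the step itself, the calculation finds a 93.4 kcal/mol barrier in electronic energy above the complex of the two partners at M06-2X/def2-TZVP//B3LYP-D3(BJ)/def2-SVP in the gas phase. The blind forecast of 40.0 kcal/mol for the barrier in electronic energy above the complex of the two partners at M06-2X/def2-TZVP//B3LYP-D3(BJ)/def2-SVP in the gas phase lies 53.4 kcal/mol under the calculated value. The step as a whole carries a reaction energy in electronic energy between the minima at the two ends of the path at M06-2X/def2-TZVP//B3LYP-D3(BJ)/def2-SVP in the gas phase that comes to 10.0 kcal/mol.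

Now the distances in the ring of four atoms. Two distances describe the bond that forms between the nitrogens, an N2-N9 distance of 1.41 Å at the product end of the path and an N2-N9 distance of 1.75 Å at the transition state. The forecast of 1.95 Å for N2-N9 is 0.20 Å longer than the calculated value. For the bond that breaks, the path starts from a C6-N9 distance of 1.39 Å at the reactant end of the path and passes through a C6-N9 distance of 1.53 Å at the transition state. The forecast of 1.95 Å for C6-N9 is 0.42 Å longer than the calculated value. The carbon-carbon bond that forms has a C1-C6 distance of 1.66 Å and a C1-C6 distance of 1.52 Å at the product end of the path.

Bond orders give the same bonds a second description. The charges are IAO charges and the bond orders are of Wiberg's kind, in the IAO basis, at B3LYP-D3(BJ)/def2-SVP. For C1-N2 the structure shows a bond order of 1.08 for C1-N2 at the transition state. The bond order of N2-N9 at the transition state, 0.67, is smaller than that of C1-C6, 0.79. The partners also exchange charge. Between them, partner A has given up 0.03 e of charge at the transition state, and partner B has taken up 0.03 e of charge at the transition state.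

How far has each bond come by the saddle point? C1-C6 has covered 81% of the way to its product bond order at the transition state, and N2-N9 has covered 64% of the way to its product bond order. For the bond that breaks, C6-N9 has covered 25% of the way to its product bond order. The three forming and breaking bonds have made 57% of their change in bond order on average. The blind forecast that the transition state would be central holds: this is a central transition state.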